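Start with what the forecaster had on the desk: the structures, the bonds that change, the method and the question, and not a single number from the calculation. You stand in the same place now. Look at the step as drawn: `C[Si](C)(C)[c:1]1c(=O)o[cH:4][cH:7][cH:2]1.Br[C:3]#[CH:6]>>C[Si](C)(C)[C@@:1]12C(=O)O[C@@H:4]([CH:7]=[CH:2]1)[CH:6]=[C:3]2Br`.

As drawn, from left to right, this step is a Diels-Alder reaction of a 2-pyrone with an alkyne. Partner A is `C[Si](C)(C)[c:1]1[cH:2][cH:7][cH:4]oc1=O`, which bears C1, C2, C4 and C7, and partner B is `[CH:6]#[C:3]Br`, which bears C3 and C6.

What can you read off the drawing? The ring of partner A has six members, one of them oxygen and one the carbonyl carbon. C1 carries the trimethylsilyl group and is bonded to the carbonyl carbon. C4 is bonded to the ring oxygen and carries a hydrogen. In partner B, C3 carries the bromine and C6 a hydrogen. Two bonds form, C1-C3 and C4-C6, and they bridge the ring across C1 and C4. On the product side C2-C7 is a double bond, C1-C2 and C7-C4 are single bonds, and C3-C6 is a double bond.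

What would someone reason from that alone? The forecaster reasoned that the ester carbonyl would leave this diene poor in electrons. The ring would have to give up its conjugated character, and that should make the step costly. The forecaster thought the bromine would help the electronic match a little. It expected the linear alkyne to pay a distortion price as it bends. The forecaster guessed a figure for the barrier from those costs.

And the two contacts? The forecaster mistook C1 for the electron-poor end of the diene, which in this pyrone is C4, and so reasoned that C1-C3 would join two electron-poor ends, the diene's and the alkyne's. On that premise it reasoned that C4-C6 would pair the oxygen-bearing terminus with the unsubstituted alkyne carbon, a better donor-acceptor match. The approach at C4-C6 should also be the freer one. C4-C6 should therefore be clearly the shorter at the transition state, and C1-C3 should trail it. The forecaster concluded that the transition state would be central overall, neither early nor late.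

Now to the calculation. The path runs in one stage. For the energies you need one convention: what follows is electronic energy at ωB97M-V/def2-TZVP on geometries from B3LYP-D3(BJ)/def2-SVP in the gas phase wherever nothing else is named, with each barrier counted from the complex of the two partners.

What does it cost to bend the partners into their saddle-point shapes? Begin with the separated molecules. The 18.7 kcal/mol of electronic energy to distort partner A, the 17.3 kcal/mol of electronic energy to distort partner B and the electronic interaction energy of -15.7 kcal/mol between them add up to the barrier of 20.3 kcal/mol in electronic energy above the separated molecules at B3LYP-D3(BJ)/def2-SVP in the gas phase. The electronic distortion energy of partner A at B3LYP-D3(BJ)/def2-SVP in the gas phase, 18.7 kcal/mol, is larger than that of partner B, 17.3 kcal/mol.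

How high is the climb from the complex? The calculation gives a barrier of 31.9 kcal/mol in electronic energy above the complex of the two partners at ωB97M-V/def2-TZVP//B3LYP-D3(BJ)/def2-SVP in the gas phase. The blind forecast of 27.0 kcal/mol for the barrier in electronic energy above the complex of the two partners at ωB97M-V/def2-TZVP//B3LYP-D3(BJ)/def2-SVP in the gas phase came out 4.9 kcal/mol too low. Beyond the saddle point the path reaches the bridged adduct, with a -35.6 kcal/mol reaction energy in electronic energy between the minima at the two ends of the path at ωB97M-V/def2-TZVP//B3LYP-D3(BJ)/def2-SVP in the gas phase.

Turn now to the geometry of the saddle point. The optimised structure has a C1-C3 distance of 2.49 Å at the transition state. The forecast of 2.45 Å for C1-C3 came out 0.04 Å too short, which counts as a hit. At the hydrogen-bearing alkyne carbon you find a C4-C6 distance of 2.12 Å. The forecast of 2.15 Å for C4-C6 came out 0.03 Å too long, which counts as a hit. Set side by side, C1-C3 at the transition state, 2.49 Å, is longer than C4-C6, 2.12 Å. For scale, the finished bonds measure a C1-C3 distance of 1.53 Å at the product end of the path and a C4-C6 distance of 1.52 Å.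

The next question takes one more convention: by bond order is meant the Wiberg bond order in the IAO basis, by charge the IAO charge, at B3LYP-D3(BJ)/def2-SVP. How far have the new bonds come? The saddle point has C1-C3 with a bond order of 0.25 at the transition state and C4-C6 with a bond order of 0.37. Inside the ring you find C1-C2 with a bond order of 1.42, C7-C4 with a bond order of 1.35 and C2-C7 with a bond order of 1.44. Along the alkyne stands C3-C6 with a bond order of 2.44. C1-C3 has covered 25% of the way to its product bond order, and C4-C6 has covered 38% of the way to its product bond order. On average the two forming bonds stand at 31% of their change in bond order.

And the look of the transition state as a whole? The blind forecast that the transition state would be central does not hold: the saddle point is early.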